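Which bonds have to be made and broken in `C=C[C:9]#[N+:7][O-:6].C/[CH:5]=[N:2]/c1ccccc1>>C=C[C:9]1=[N:7][O:6][C@@H:5](C)[N:2]1c1ccccc1`, and how far does the barrier of this step depend on the way it is computed?

Two bonds have to be made, C9-N2 and O6-C5, and none has to be broken outright. C9-N7 drops to a double bond and N2-C5 drops to a single bond, while N7-O6 is drawn as a single bond on both sides of the reaction. The step drawn here, read from left to right, is a 1,3-dipolar cycloaddition of a nitrile oxide to an imine.

Take the partners one at a time. The nitrile oxide, `C=C[C:9]#[N+:7][O-:6]`, holds a chain of three atoms: C9, N7 and O6. C9 is triply bonded to N7 and carries a vinyl group, which stands outside the bonds that change. N7 bears a formal positive charge, and O6, singly bonded to it, bears a formal negative charge. The imine, `C/[CH:5]=[N:2]/c1ccccc1`, has its double bond between C5 and N2. C5 carries a methyl group and one hydrogen, N2 carries a phenyl group, and as drawn these two groups stand on opposite sides of the double bond.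

The two ends of the chain, C9 and O6, each meet one end of that double bond: C9 meets the nitrogen N2, and O6 meets the carbon C5. At the saddle point the reacting atoms form a ring of five atoms.

What is new in the product is a five-membered ring of C9, N7, O6, C5 and N2, with no formal charge left on it. C9 keeps the vinyl group, N2 keeps the phenyl group, and C5, now bearing O6, is a stereocentre with its methyl group and hydrogen.

Electronic energies in the gas phase, barriers from the separated molecules; both levels on geometries from B3LYP-D3(BJ)/def2-SVP. This step's barrier is 13.2 kcal/mol at B3LYP/def2-SVP and 3.9 kcal/mol at B3LYP-D3(BJ)/def2-SVP: it moves by -9.3 kcal/mol. Eight of ten of the 57 steps of its class computed alike show a move between -9.2 kcal/mol and -5.7 kcal/mol, with a median of -7.9 kcal/mol: this step lies under the lower end of that span. In eight of ten or more of these steps the class's median, added to the barrier at B3LYP/def2-SVP, gave the barrier at B3LYP-D3(BJ)/def2-SVP to within 2.2 kcal/mol: on a next step of the class computed alike allow for that much. This step's own sum, 5.3 kcal/mol, misses its barrier at B3LYP-D3(BJ)/def2-SVP by 1.4 kcal/mol: within the allowance; that allowance is the span's longer side: a step can lie beyond the nearer end of the span and within the allowance; taken as it is, the barrier at B3LYP/def2-SVP misses that at B3LYP-D3(BJ)/def2-SVP by 9.3 kcal/mol; this step is itself among the 57 steps counted.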